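One look at the structures, and the forecaster's eye would go to the six-membered ring. The step as drawn is `CO[C:2]1=[C:4](c2ncco2)[CH2:5][O:8][C:9](=O)[CH2:6]1>>CO[C:2]([C:4](c1ncco1)=[CH2:5])=[CH2:6].O=[C:9]=[O:8]`. The step drawn here, read from left to right, is a retro-hetero-Diels-Alder loss of carbon dioxide from a 3,6-dihydro-2-pyranone to a diene.

Reading the drawing from the left, the ring runs C2, C4, C5, O8, C9, C6 and back to C2. C2 and C4 share the ring double bond. C2 carries the methoxy group, and C4 carries the oxazole ring. C5 is a methylene joined to the ring oxygen O8, C9 is the carbonyl carbon, and C6 is a second methylene that links C9 back to C2. On the right of the arrow the ring is gone. C6-C9 breaks and C5-O8 breaks. C6-C2 rises to a double bond, C4-C5 rises to a double bond, and C2-C4 drops to a single bond. O8-C9 rises to a double bond, so C9 leaves with two oxygens as carbon dioxide. The four carbons C6, C2, C4 and C5 remain as the diene. The methoxy group and the oxazole ring ride along on it, and no bond of theirs changes in the drawing.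

The forecaster reasoned that two single bonds would have to break with only part of the cost paid back by the new double bonds. It expected the two groups on the ring to ease that climb. The forecaster argued that positive charge would gather on C5, C4 and C2 as C5-O8 stretched. The oxygen of the methoxy group on C2 should stabilise that charge with its lone pair. The forecaster mistakenly thought that the oxazole ring on C4 should spread it further, but an allyl cation carries its charge on the end carbons, here C5 and C2, and does not delocalise it into a group on the middle one. On the forecaster's reasoning, those two effects should bring the barrier below that of a bare ring. The forecaster pictured O8 taking on the character of a carboxylate oxygen as it left C5. It concluded that the carbon-oxygen bond would break ahead of the carbon-carbon bond. The forecaster expected C5-O8 to be long at the transition state and C6-C9 to be stretched only moderately. It reasoned that one bond far along and the other barely begun would put the transition state in a central position.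

Now to the calculation, and to the energy of the step. What follows is enthalpy at ωB97M-V/def2-TZVP on geometries from B3LYP-D3(BJ)/def2-SVP in the gas phase wherever nothing else is named, with each barrier counted from the reactant at its lowest located minimum. For the step as a whole the calculation arrives at a reaction energy in enthalpy between the separate, relaxed molecules of the two sides at ωB97M-V/def2-TZVP//B3LYP-D3(BJ)/def2-SVP in the gas phase that comes to -1.6 kcal/mol. The transition state has a single imaginary frequency of 365i cm-1. How high is the climb? It comes out as a 34.9 kcal/mol barrier in enthalpy above the reactant at its lowest located minimum at ωB97M-V/def2-TZVP//B3LYP-D3(BJ)/def2-SVP in the gas phase. The blind forecast of 33.0 kcal/mol for the barrier in enthalpy above the reactant at its lowest located minimum at ωB97M-V/def2-TZVP//B3LYP-D3(BJ)/def2-SVP in the gas phase was 1.9 kcal/mol too low, which counts as a hit.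

How long do the two breaking bonds get? Take the carbon-carbon bond to begin with. The path opens with a C6-C9 distance of 1.53 Å at the reactant end of the path and reaches a C6-C9 distance of 1.70 Å at the transition state. The forecast of 1.85 Å for C6-C9 was 0.15 Å too long, which counts as a hit. The carbon-oxygen bond is the other one to look at. On this side the ring begins at a C5-O8 distance of 1.43 Å at the reactant end of the path and arrives at a C5-O8 distance of 2.25 Å at the transition state. The forecast of 2.15 Å for C5-O8 was 0.10 Å too short, which counts as a hit. As for the motion across the saddle, of the stretching of the two breaking bonds in the imaginary mode, C5-O8 makes up 65%.

How far have the bonds come at this point? By bond order is meant the Wiberg bond order in the IAO basis, by charge the IAO charge, at B3LYP-D3(BJ)/def2-SVP. On the side of the new double bonds, the optimised structure has a C6-C2 bond order of 1.19 at the transition state, a C4-C5 bond order of 1.50 and an O8-C9 bond order of 1.50. The old ring double bond stands at a C2-C4 bond order of 1.24. Between the two breaking bonds, the bond order of C6-C9 at the transition state, 0.69, is larger than that of C5-O8, 0.25. The path has a single stage, and along the path C5-O8 changes before C6-C9. C6-C9 has covered 28% of the way to its product bond order at the transition state, while C5-O8 has covered 73% of the way to its product bond order. On average the two breaking bonds stand at 50% of their change in bond order. The blind forecast that the transition state would be central holds: this is a central transition state.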